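How close can a forecast from the structures alone come to the barrier and the transition state of this step?

Let us go patiently, one item at a time, and begin with what the forecaster could see, and what not. It could see the structures, the bonds that change, the level and the medium, and it could see no number of the calculation. The reaction as drawn is `C[C:8]1=[C:10](c2ccc(C(F)(F)F)cc2)[O:1][C:7](=[O:9])[C:5]1=[O:2]>>C[C:8]([C:10](c1ccc(C(F)(F)F)cc1)=[O:1])=[C:5]=[O:2].[C-:7]#[O+:9]`.

The step drawn here, read from left to right, is a loss of carbon monoxide from a furan-2,3-dione to an alpha-oxoketene.

Read the structures first. The ring holds five atoms: O1, C7, C5, C8 and C10. O1 is joined to C10 and to C7. C7 carries O9 and is joined to C5, and C5 carries O2 and is joined to C8. C8 carries a methyl group, and C10 carries an aryl ring with a trifluoromethyl group on it. Two bonds break, O1-C7 and C7-C5, and C7 leaves with O9 as carbon monoxide. In the product, C8-C10 drops to a single bond, while C5-C8 and O1-C10 each rise to a double bond and C7-O9 rises to a triple bond. O1 ends as the oxygen of a ketone on C10, and C5 ends as the central carbon of a ketene.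

From these structures the forecaster pictured both ring bonds of C7 breaking in the same elementary step. The forecaster reasoned that the barrier would come from two bonds lengthening at once while the carbon monoxide would be only partly formed. The forecaster assumed that the ketene fragment would be more developed than the new carbonyl at C10. It expected C7-C5 to be stretched more than O1-C7 at the transition state. Both bonds should be clearly past a normal bonding distance and should stay short of the product separation. The forecaster concluded that the transition state would be central, midway along the path.

Turn now to the calculation: barriers are counted from the minimum at the reactant end of the path; unless something else is named they are given in free energy (harmonic, 1 atm), in the gas phase, at ωB97M-V/def2-TZVP//B3LYP-D3(BJ)/def2-SVP. For the climb to the saddle point, the calculation gives a 28.8 kcal/mol barrier in free energy (harmonic, 1 atm) above the minimum at the reactant end of the path at ωB97M-V/def2-TZVP//B3LYP-D3(BJ)/def2-SVP in the gas phase. The blind forecast of 32.0 kcal/mol for the barrier in free energy (harmonic, 1 atm) above the minimum at the reactant end of the path at ωB97M-V/def2-TZVP//B3LYP-D3(BJ)/def2-SVP in the gas phase lies 3.2 kcal/mol over the calculated value. Across the whole step it arrives at an 8.3 kcal/mol reaction energy in free energy (harmonic, 1 atm) between the minima at the two ends of the path at ωB97M-V/def2-TZVP//B3LYP-D3(BJ)/def2-SVP in the gas phase.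

Now the geometry. One ring bond of C7 goes to O1, and the optimised structures show an O1-C7 distance of 1.38 Å at the reactant end of the path and an O1-C7 distance of 2.13 Å at the transition state. The forecast of 1.90 Å for O1-C7 is 0.23 Å shorter than the calculated value. The other ring bond of C7 goes to C5, and here the path shows a C7-C5 distance of 1.55 Å at the reactant end of the path and a C7-C5 distance of 2.14 Å at the transition state. The forecast of 2.10 Å for C7-C5 is 0.04 Å shorter than the calculated value and counts as a hit. The guess that C7-C5 would be stretched more than O1-C7 does not hold: O1-C7 has lengthened more from the reactant.

That leaves the look of the transition state. By bond order is meant the Wiberg bond order in the IAO basis, by charge the IAO charge, at B3LYP-D3(BJ)/def2-SVP. The saddle point carries a bond order of 0.21 for O1-C7 at the transition state and a bond order of 0.31 for C7-C5. Around this pair, the oxygen at C10 and the departing carbon monoxide show a bond order of 1.59 for O1-C10 and a bond order of 2.41 for C7-O9. At the ketene end the structure has a bond order of 1.44 for C5-C8 and a bond order of 1.97 for C5-O2. Judged by the bond orders of C5-C8 and O1-C10, the guess that the ketene fragment would be more developed than the new carbonyl does not hold. O1-C7 has made 80% of its change in bond order, and C7-C5 has made 65% of its change in bond order. The two breaking bonds have made 72% of their change in bond order on average. The blind forecast that the transition state would be central does not hold: the transition state is late.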